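I start with what sits where. In `CC/[N+:1]([O-:6])=[CH:4]/c1ccccc1` an ethyl group stands on N1, and N1 carries the positive charge. O6 is bonded to N1 and carries the negative charge. C4 is double-bonded to N1 and bears a phenyl group and one hydrogen. In `[CH:7]#[C:9]OC` a methoxy group stands on C9. C7 is the terminal carbon and bears one hydrogen. C9 and C7 are joined by a triple bond.

Now I write the whole change down: `CC/[N+:1]([O-:6])=[CH:4]/c1ccccc1.CO[C:9]#[CH:7]>>CC[N:1]1[O:6][CH:7]=[C:9](OC)[C@@H:4]1c1ccccc1`.

The step drawn here, read from left to right, is a 1,3-dipolar cycloaddition of a nitrone to an alkyne.

I read the bonds off the two sides. Two bonds form: C4-C9 and O6-C7. C4-N1 drops to a single bond. C9-C7 is drawn triple on the left and double on the right. The product holds a five-membered ring of N1, O6, C7, C9 and C4. The phenyl group stays on C4, and the methoxy group stays on C9. The saddle point between the two sides has the reacting atoms in a ring of five atoms.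

That one saddle point raises several questions. How high is the barrier? From which starting point do I count it? How does the number move with the method? What does a solvent model do to it? Where does the step end?

I fix my terms now. Here the level is ωB97M-V/def2-TZVP//B3LYP-D3(BJ)/def2-SVP in the gas phase, energies are told in electronic energy and a barrier is measured from the separated molecules, save where something else is named.

For this step the calculation gives a barrier of 17.3 kcal/mol at ωB97M-V/def2-TZVP//B3LYP-D3(BJ)/def2-SVP in the gas phase, in electronic energy, above the separated molecules.

The two partners also form a complex. I take that complex as my new zero. The same saddle point now carries a barrier of 22.2 kcal/mol at ωB97M-V/def2-TZVP//B3LYP-D3(BJ)/def2-SVP in the gas phase, in electronic energy, above the complex of the two partners.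

How far apart do the two zeros lie? Counted from the complex of the two partners the barrier in electronic energy at B3LYP-D3(BJ)/def2-SVP in the gas phase is 5.9 kcal/mol higher than counted from the separated molecules. Keep basis-set superposition in mind: with a double-zeta basis, partners that sit close use each other's basis functions, so the complex and the saddle point both come out a few kcal/mol too low relative to the separated molecules.

Now I keep the structures and change the method. Keeping the structures of the saddle point and of the minima on both sides as B3LYP-D3(BJ)/def2-SVP gave them, the barrier in electronic energy above the separated molecules in the gas phase is 13.3 kcal/mol at B3LYP-D3(BJ)/def2-SVP, 20.4 kcal/mol at B3LYP/6-31G(d), 12.3 kcal/mol at B3LYP-D3(BJ)/6-31G(d), 20.3 kcal/mol at ωB97X-D/def2-TZVP and 17.3 kcal/mol at ωB97M-V/def2-TZVP.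

I compare one pair at a time. Set against B3LYP-D3(BJ)/def2-SVP, B3LYP/6-31G(d)//B3LYP-D3(BJ)/def2-SVP raises the barrier, counted from the separated molecules, by 7.1 kcal/mol; both barriers are in electronic energy in the gas phase.

Then the second pair. Set against B3LYP-D3(BJ)/def2-SVP, B3LYP-D3(BJ)/6-31G(d)//B3LYP-D3(BJ)/def2-SVP moves the barrier, counted from the separated molecules, by 1.0 kcal/mol: the two values count as about the same; both barriers are in electronic energy in the gas phase.

The third pair is next. Set against B3LYP-D3(BJ)/def2-SVP, ωB97X-D/def2-TZVP//B3LYP-D3(BJ)/def2-SVP raises the barrier, counted from the separated molecules, by 7.0 kcal/mol; both barriers are in electronic energy in the gas phase.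

Last, I leave the gas phase and take one solvent with two models. Going from the gas phase to a conductor-like polarizable continuum model of toluene at B3LYP-D3(BJ)/def2-SVP, in electronic energy, raises the barrier, counted from the separated molecules, by 1.9 kcal/mol.

I stay with that solvent and switch the model. Going from the gas phase to the SMD (solvation model based on density) continuum model of toluene at B3LYP-D3(BJ)/def2-SVP, in electronic energy, raises the barrier, counted from the separated molecules, by 1.7 kcal/mol.

Then I switch the solvent. Going from the gas phase to a conductor-like polarizable continuum model of acetonitrile at B3LYP-D3(BJ)/def2-SVP, in electronic energy, raises the barrier, counted from the separated molecules, by 3.5 kcal/mol.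

The second model of that solvent comes next. Going from the gas phase to the SMD (solvation model based on density) continuum model of acetonitrile at B3LYP-D3(BJ)/def2-SVP, in electronic energy, raises the barrier, counted from the separated molecules, by 2.9 kcal/mol.

One question remains: where does the step lead?

The step has a reaction energy of -40.9 kcal/mol at B3LYP-D3(BJ)/def2-SVP in the gas phase, in electronic energy, between the minima at the two ends of the path.

The step shows a reaction energy of -44.9 kcal/mol at ωB97M-V/def2-TZVP//B3LYP-D3(BJ)/def2-SVP in the gas phase, in electronic energy, between the minima at the two ends of the path.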